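`FC(F)(F)c1cccc[c:6]1[N+:2]#[C-:3]`

On the benzene ring of the reactant, C6 bears the isocyanide nitrogen N2, and one of the two ring carbons bonded to C6 bears a trifluoromethyl group, whose carbon holds three fluorine atoms: `FC(F)(F)c1cccc[c:6]1[N+:2]#[C-:3]>>FC(F)(F)c1cccc[c:6]1[C:3]#[N:2]`. As drawn, from left to right, this step is a rearrangement of an isocyanide to a nitrile. The reactant is an aromatic isocyanide: N2 has two neighbours, the ring carbon C6 and, through a triple bond, C3, and C3 has no other neighbour. As drawn, N2 carries a formal positive charge and C3 a formal negative charge. The product is an aromatic nitrile: C3 has two neighbours, the ring carbon C6 and, through a triple bond, N2, and N2 is the end atom of the group. Neither C3 nor N2 carries a formal charge in this structure. On the product side the new bond is C6-C3; the bond that is gone from the reactant side is C6-N2. Both bonds meet at C6, whose other ring neighbour bears a hydrogen atom. Only the level of the energy changes: the geometries are those of B3LYP-D3(BJ)/def2-SVP; electronic energies in the gas phase are used throughout; reaction energies are differences between the reactant and the product, each at its lowest located minimum. From B3LYP-D3(BJ)/def2-SVP to B3LYP-D3(BJ)/def2-TZVP this step's reaction energy goes from -18.9 kcal/mol to -20.5 kcal/mol, a shift of -1.6 kcal/mol. For this class (192 counted steps), the shift has a median of -1.6 kcal/mol, eight of ten from -1.7 kcal/mol to -1.3 kcal/mol; this step, one of those counted, lies inside that span. For a further step of this class, its reaction energy at B3LYP-D3(BJ)/def2-SVP less 1.6 kcal/mol stands for the one at B3LYP-D3(BJ)/def2-TZVP, give or take 0.3 kcal/mol, that span's farthest reach from its median; it is the shift's spread that the margin measures: how near either level comes to the true value is another matter. On this step -18.9 kcal/mol less 1.6 kcal/mol gives -20.5 kcal/mol, which is the value computed at B3LYP-D3(BJ)/def2-TZVP to the tenth.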